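Look at the board, class: here is the step with its reacting atoms labelled: `n1ccc(-c2c(-c3ccccn3)noc2C)nc1N([C@H]1CN(CC1)C(C)=O)[C:5]([O:6][C:8]([CH3:9])(C)C)=[O:4]>>c1(-c2c(noc2C)-c2ccccn2)nc(ncc1)N([C@H]1CN(C(C)=O)CC1)[C:5]([OH:4])=[O:6].C[C:8](C)=[CH2:9]`. The forecaster thought of a strongly polar transition state the moment it saw these structures. Read left to right, the step is a loss of isobutene from a tert-butyl carbamate.

Before we follow that thought, read the two sides for yourself. In the reactant, C5 is doubly bonded to O4 and singly bonded to O6. O6 is bonded to the tertiary carbon C8, and H9 is bonded to C9, a methyl carbon of the tert-butyl group. In the products, O4 carries the former H9, C5 is singly bonded to O4 and doubly bonded to O6, and C8 and C9 are joined by a double bond. So O4-H9 forms, while O6-C8 and C9-H9 break.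

What did the forecaster make of this? It reasoned that the stretch of O6-C8 would run well ahead of the proton transfer. The forecaster expected O6-C8 to be greatly stretched at the transition state. It pictured a tert-butyl cation-like fragment next to a carboxylate-like unit. It reasoned that the tertiary centre would stabilise this positive charge.

And the hydrogen? The forecaster expected H9 in mid-flight and somewhat closer to C9 than to O4. It reasoned that the proton would move late.

What about the rest of the molecule? The forecaster argued that the pyrimidine ring would compete for the lone pair of its nitrogen. It reasoned that this should make the carbamate a slightly better leaving group and the carbonyl oxygen slightly less basic. It expected these two effects mostly to offset each other. The forecaster judged that the acetyl pyrrolidine and the isoxazole would matter little. The forecaster reasoned that nothing in the gas phase would stabilise the charge separation. It concluded with a figure for the barrier and figures for O4-H9 and O6-C8.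

Now open the calculation. Both geometries and energies stem from OrbMol v2, a neural network potential. The potential mimics ωB97M-V/def2-TZVPD. Electronic energies were corrected by a small network trained on similar steps at the potential's target DFT level. Barriers start from the minimum on the reactant side, as gas-phase electronic energy.

How high is the climb? The step faces an activation barrier of 42.9 kcal/mol. The blind guess of 40.0 kcal/mol for the barrier lay 2.9 kcal/mol too low. The step also carries a reaction energy of 12.4 kcal/mol from start to end of the path, the products staying together as one complex. One starting conformer lies behind the barrier.

Now turn to the bonds. The bond orders are Wiberg values, computed with GFN2-xTB. What do you find around the carbonyl carbon? Around C5 the computation gives C5-O4 with a bond order of 1.34 at the saddle and C5-O6 with a bond order of 1.43. Out on the tert-butyl carbons it has C8-C9 with a bond order of 1.36.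

Take next the bond to the tertiary carbon, which shows O6-C8 with a bond order of 0.23. Its two lengths are O6-C8 at 1.46 Å at the path's reactant end and O6-C8 at 2.14 Å at the saddle point. The guess of 2.30 Å for O6-C8 came out 0.16 Å too long.

What of the bond that H9 gives up? The optimised structure has C9-H9 with a bond order of 0.53. Its two lengths are C9-H9 at 1.09 Å at the path's start and C9-H9 at 1.27 Å in the transition structure.

And the new bond that H9 makes to the oxygen? You find O4-H9 at 0.98 Å at the end of the path. Beside that stand O4-H9 with a bond order of 0.30 at the saddle point and O4-H9 at 1.37 Å at the transition state. The forecast of 1.35 Å for O4-H9 ended up 0.02 Å too short. The electronic energies contain no zero-point energy, and a hydrogen moves in this step.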